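`CCC(=O)[N-:3][N+:2](C)=[CH2:9].NC(=O)[CH:6]=[CH2:7]>>CCC(=O)[N:3]1[N:2](C)[CH2:9][C@H:6](C(N)=O)[CH2:7]1`

`CCC(=O)[N-:3][N+:2](C)=[CH2:9].C[CH:6]=[CH2:7]>>CCC(=O)[N:3]1[N:2](C)[CH2:9][C@@H:6](C)[CH2:7]1`

Each of the two reactions drawn here, read from left to right, is a 1,3-dipolar cycloaddition of an azomethine imine to an alkene.

The one difference between the two structures is the group on C6 of the alkene: a carbamoyl group in the carbamoyl member, a methyl group in the methyl member. The carbamoyl member starts from acrylamide and the methyl member from propene. Both use the same azomethine imine, whose reacting atoms run N3, N2, C9. N3 carries the negative charge and a propanoyl group, N2 carries the positive charge and a methyl group of its own, and C9 is a methylene end, double-bonded to N2. The alkene brings C6 and C7, with C7 as its methylene end. In both members, C9-C6 forms and N3-C7 forms. C9-N2 drops to a single bond, C6-C7 drops to a single bond, and no bond breaks outright. The changed group sits directly on C6, one of the atoms that takes a new bond. Each product is a five-membered ring of N3, N2, C9, C6 and C7, with the two nitrogens bonded to each other and both formal charges gone. N3 keeps its propanoyl group, N2 its methyl group, and C6, now a stereocentre as drawn, holds the changed group.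

A barrier means, for both members, the height above the separated molecules; the energies at both levels rest on the geometries optimised at B3LYP-D3(BJ)/def2-SVP; at 1.0 kcal/mol or less a gap counts as too close to call; electronic energy and the gas phase apply to every barrier here.

At M06-2X/def2-TZVP the calculation gives 5.2 kcal/mol for the carbamoyl member and 14.6 kcal/mol for the methyl member; the carbamoyl member's is the lower by 9.4 kcal/mol.

At ωB97M-V/def2-TZVP one finds a barrier of 4.9 kcal/mol for the carbamoyl member and of 14.4 kcal/mol for the methyl member; the gap is 9.5 kcal/mol, and the lower barrier is the carbamoyl member's.

Going from M06-2X/def2-TZVP to ωB97M-V/def2-TZVP, the barrier of the carbamoyl member moves by -0.3 kcal/mol, that of the methyl member by -0.2 kcal/mol; the gap between the two, counted as the methyl member's barrier less the carbamoyl member's, changes from +9.4 kcal/mol to +9.5 kcal/mol, by 0.1 kcal/mol.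

Taking the counted pairs of the class together, 262 pairs of 305 reactions, the sizes of the moves have these medians: 0.7 kcal/mol for a barrier, 0.2 kcal/mol for a gap; for eight of ten gaps the move is 0.4 kcal/mol or less; taken over the 208 pairs whose gap is called at M06-2X/def2-TZVP: the same order at ωB97M-V/def2-TZVP in 200, the other order in none, too close to call in 8; this pair is one of those counted.

For a further pair of this class, carry the gap over from M06-2X/def2-TZVP to ωB97M-V/def2-TZVP unchanged and allow 0.4 kcal/mol, which covers eight cases of ten; the barriers themselves move at least twice as far: 0.7 kcal/mol in the median against 0.2 kcal/mol; these numbers are on the change of level alone, not on how true either level is.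

With 0.1 kcal/mol, the move of this pair's gap lies within the allowance of 0.4 kcal/mol; the order of the two holds, with the carbamoyl member the lower at M06-2X/def2-TZVP as at ωB97M-V/def2-TZVP.

How often such an estimate holds was counted on some computed cases of the class; for further cases it may hold less often.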